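`C[C:6](C)=[CH:9][CH2:8][S@:7](C)=[O:1]`

In the reactant, two methyl groups sit on C6, one end of a carbon-carbon double bond whose other end, C9, bears one hydrogen. C9 is joined to the methylene carbon C8, and C8 is joined to S7, which carries a methyl group and the oxygen O1, drawn doubly bonded to it. The reaction as drawn is `C[C:6](C)=[CH:9][CH2:8][S@:7](C)=[O:1]>>C[C:6](C)([CH:9]=[CH2:8])[O:1][S:7]C`. As drawn, from left to right, this step is a [2,3]-sigmatropic rearrangement of an allylic sulfoxide or selenoxide (the Mislow-Evans type). The reactant is a sulfoxide with two carbon groups on sulfur: the methyl group and an allyl chain that runs from C8 through C9 to C6. S7 is the one stereocentre drawn in this molecule. The atoms C6, C9, C8, S7 and O1 form an open chain in the reactant, with C6 and O1 at its two ends, and C6 bears no hydrogen. The methyl groups on C6 and S7 take part in no bond change. One bond forms and one breaks: C6-O1 forms between the ends of the chain, and C8-S7 breaks. Three further bonds change order: C9-C8 rises to a double bond, C6-C9 drops to a single bond, and S7-O1 drops to a single bond. At the saddle point the reacting atoms form a ring of five atoms. The product is a sulfenate ester in which O1 bridges S7 and C6. C6 now bears O1, its two methyl groups and a vinyl group made up of C9 and C8, while S7 has two neighbours, its methyl group and O1, and no stereocentre is drawn. Both barriers are electronic energies in the gas phase, counted from the reactant at its lowest located minimum, on geometries from B3LYP-D3(BJ)/def2-SVP. The barrier of this step: 24.0 kcal/mol at M06-2X/def2-TZVP; 24.3 kcal/mol at ωB97M-V/def2-TZVP; the move, +0.3 kcal/mol. For that change the class's median is +0.4 kcal/mol over 99 steps computed alike; eight of ten lie between -0.2 kcal/mol and +1.0 kcal/mol; this step lies inside that span. A small median move, +0.4 kcal/mol: what counts on a next step of this class computed alike is the allowance, 0.6 kcal/mol around the barrier at M06-2X/def2-TZVP with the median added: it held in eight of ten or more of these steps. For this step the sum is 24.4 kcal/mol and the barrier at ωB97M-V/def2-TZVP 24.3 kcal/mol: 0.1 kcal/mol apart, within the allowance; without the median added the miss is 0.3 kcal/mol; this step is itself among the 99 steps counted.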